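In `Cl[C:3]#[N+:1][O-:9].C[C:8](C(F)(F)F)=[O:6]>>C[C@@:8]1(C(F)(F)F)[O:9][N:1]=[C:3](Cl)[O:6]1` the bonds to be made are C3-O6 and O9-C8, and no atom is lost from either molecule. The step drawn here, read from left to right, is a 1,3-dipolar cycloaddition of a nitrile oxide to a carbonyl group. The nitrile oxide `[O-:9][N+:1]#[C:3]Cl` is a chain of four heavy atoms: a chlorine atom stands on C3, C3 is joined to N1 by a triple bond, and N1 is joined to O9 by a single bond. N1 carries a formal positive charge and O9 a formal negative charge. The chlorine atom is the one substituent of this molecule. Its partner `C[C:8](=[O:6])C(F)(F)F` is a ketone: C8 bears a methyl group and a trifluoromethyl group, and a double bond joins it to O6. The reacting ends of the nitrile oxide are C3 and O9, and those of the ketone are the two atoms of its carbonyl group. The drawn pairing links carbon to oxygen at both sites. C3-O6 forms between the nitrile oxide carbon and the carbonyl oxygen. O9-C8 forms between the nitrile oxide oxygen and the carbonyl carbon. In the same step C3-N1 goes from a triple to a double bond, and O6-C8 drops to a single bond. What is new in `C[C@@:8]1(C(F)(F)F)[O:9][N:1]=[C:3](Cl)[O:6]1` is an uncharged five-membered ring made up of C8, O9, N1, C3 and O6. In this ring C3 bears the chlorine atom and a double bond to N1, while C8 bears two ring oxygens, the methyl group and the trifluoromethyl group, and is drawn as a stereocentre of one configuration. On geometries from B3LYP-D3(BJ)/def2-SVP throughout: electronic energies in the gas phase, with barriers from the separated molecules. +2.2 kcal/mol: by so much this step's barrier moves from B3LYP-D3(BJ)/def2-SVP, 4.4 kcal/mol, to ωB97M-V/def2-TZVP, 6.6 kcal/mol. The 42 steps of its class computed alike show +2.0 kcal/mol in the median for that change, eight of ten between +1.5 kcal/mol and +2.7 kcal/mol: this step lies inside that span. Add the class's median to a barrier at B3LYP-D3(BJ)/def2-SVP: in eight of ten or more of these steps the sum lay within 0.7 kcal/mol of the barrier at ωB97M-V/def2-TZVP; on a next step of the class allow for as much. For this step the sum is 6.4 kcal/mol and the barrier at ωB97M-V/def2-TZVP 6.6 kcal/mol: 0.2 kcal/mol apart, within the allowance; taken as it is, the barrier at B3LYP-D3(BJ)/def2-SVP misses that at ωB97M-V/def2-TZVP by 2.2 kcal/mol; this step is one of the 42 steps counted.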